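`COC(=O)[C:8](C#N)=[N+:9]=[N-:3].[CH2:5]=[CH2:7]`

Five atoms make the ring in which the bonds change: C8, N9, N3, C7, C5. At the saddle point the reacting atoms form exactly this ring of five. I start from the two reactants. One is `COC(=O)[C:8](C#N)=[N+:9]=[N-:3]`. Its C8 carries an ester group and a cyano group, and it is joined to N9, which is joined to the terminal N3. The other is `[CH2:5]=[CH2:7]`, with two methylene ends, C5 and C7.

Now the product, `COC(=O)[C@@:8]1(C#N)[N:9]=[N:3][CH2:7][CH2:5]1`. I read it atom by atom. C8-C5 forms. N3-C7 forms. That closes the chain into a cycle. C8-N9 drops to a single bond. C5-C7 drops to a single bond. Two bonds form, nothing breaks. I commit to that.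

The whole step is `COC(=O)[C:8](C#N)=[N+:9]=[N-:3].[CH2:5]=[CH2:7]>>COC(=O)[C@@:8]1(C#N)[N:9]=[N:3][CH2:7][CH2:5]1`. The saddle point and the minima on both sides were optimised at B3LYP-D3(BJ)/def2-SVP in the gas phase. Every other level is a single point on those geometries.

What is open? How high is the barrier? How does the number differ when the level is changed? I need a convention before any number: energies are given in electronic energy at B3LYP-D3(BJ)/def2-SVP in the gas phase, unless something else is named, and a barrier is counted from the separated molecules.

I take the shifts one by one, starting with the geometry's own method stripped of its correction term. In electronic energy in the gas phase, the change from B3LYP-D3(BJ)/def2-SVP to B3LYP/def2-SVP//B3LYP-D3(BJ)/def2-SVP raises the barrier, counted from the separated molecules, by 6.7 kcal/mol. Next name on my list. In electronic energy in the gas phase, the change from B3LYP-D3(BJ)/def2-SVP to M06-2X/6-311+G(d,p)//B3LYP-D3(BJ)/def2-SVP raises the barrier, counted from the separated molecules, by 3.6 kcal/mol. Same name, other basis set. In electronic energy in the gas phase, the change from B3LYP-D3(BJ)/def2-SVP to M06-2X/def2-TZVP//B3LYP-D3(BJ)/def2-SVP raises the barrier, counted from the separated molecules, by 5.9 kcal/mol. Then the third family. In electronic energy in the gas phase, the change from B3LYP-D3(BJ)/def2-SVP to PBE0-D3(BJ)/def2-SVP//B3LYP-D3(BJ)/def2-SVP moves the barrier, counted from the separated molecules, by 0.9 kcal/mol, which counts as about the same. And its other basis set. In electronic energy in the gas phase, the change from B3LYP-D3(BJ)/def2-SVP to PBE0-D3(BJ)/def2-TZVP//B3LYP-D3(BJ)/def2-SVP moves the barrier, counted from the separated molecules, by 0.8 kcal/mol, which counts as about the same.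

Now the barriers themselves, in that order of levels. On the geometries optimised at B3LYP-D3(BJ)/def2-SVP, the saddle point's and those of the minima on both sides, the barrier in electronic energy above the separated molecules in the gas phase comes to 15.1 kcal/mol at B3LYP-D3(BJ)/def2-SVP, 21.8 kcal/mol at B3LYP/def2-SVP, 18.7 kcal/mol at M06-2X/6-311+G(d,p), 21.0 kcal/mol at M06-2X/def2-TZVP, 14.2 kcal/mol at PBE0-D3(BJ)/def2-SVP and 15.9 kcal/mol at PBE0-D3(BJ)/def2-TZVP.

The energy of the step as a whole remains. At the geometry's own level I find a reaction energy in electronic energy between the separate, relaxed molecules of the two sides at B3LYP-D3(BJ)/def2-SVP in the gas phase that comes to -26.1 kcal/mol. The next single point yields a reaction energy in electronic energy between the separate, relaxed molecules of the two sides at B3LYP/def2-SVP//B3LYP-D3(BJ)/def2-SVP in the gas phase that comes to -20.1 kcal/mol. Then I have a reaction energy in electronic energy between the separate, relaxed molecules of the two sides at M06-2X/6-311+G(d,p)//B3LYP-D3(BJ)/def2-SVP in the gas phase that comes to -30.9 kcal/mol. Beside it stands a reaction energy in electronic energy between the separate, relaxed molecules of the two sides at M06-2X/def2-TZVP//B3LYP-D3(BJ)/def2-SVP in the gas phase that comes to -27.8 kcal/mol. The third family starts with a reaction energy in electronic energy between the separate, relaxed molecules of the two sides at PBE0-D3(BJ)/def2-SVP//B3LYP-D3(BJ)/def2-SVP in the gas phase that comes to -34.1 kcal/mol. The list closes with a reaction energy in electronic energy between the separate, relaxed molecules of the two sides at PBE0-D3(BJ)/def2-TZVP//B3LYP-D3(BJ)/def2-SVP in the gas phase that comes to -31.7 kcal/mol.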